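Let us begin with what the forecaster could see: the structures, the two bonds that change, the level and the medium. It could see no number of the calculation. We put the step on the board: `C1CCCC(C[N:8]([C@@H]2[C@@H]3[C@H]2CN(C3)c2nc(=O)c3cc(C(F)(F)F)cc([N+]([O-])=O)c3s2)CCC[CH2:2][Br:7])C1>>FC(F)(F)c1cc(c2c(c1)c(=O)nc(N1C[C@@H]3[C@H](C1)[C@H]3[N+:8]1(CC3CCCCC3)[CH2:2]CCC1)s2)[N+](=O)[O-].[Br-:7]`. In kind, the step is a ring closure in which an amine displaces bromide from its own chain.

In the reactant N8 carries three groups: the cyclohexylmethyl group, a four-carbon chain with Br7 on its terminal carbon C2, and a ring carbon of the fused bicyclic amine. The other nitrogen of that bicycle joins it to a fused ring system with sulfur, a nitro group and a trifluoromethyl group. N8-C2 forms and C2-Br7 breaks. The product is a cation with a five-membered ring and a formally charged ring nitrogen, and bromide stands beside it.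

The forecaster reasoned that the step would separate charge. The forecaster argued that in the gas phase only the mutual attraction of the two charges would stabilise them. It expected this to weigh on the barrier. The forecaster thought the tether would help, and that only a few chain rotors would freeze. It judged the nitrogen a fairly good nucleophile and the terminal carbon an open target. The forecaster guessed one figure for the free energy barrier from these points. It pictured a product-like transition state with substantial ionic character. The forecaster expected C2-Br7 to be stretched past its normal length and expected N8-C2 to be fairly short, though longer than the final bond.

Now we turn to the calculation. Energies and geometries are those of OrbMol v2, a neural network potential. The zero is the path's first minimum, with gas-phase free energy (298 K, 1 atm, low modes treated after Grimme).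

We ask how high the ring closure climbs. The computation gives a 31.0 kcal/mol barrier. The blind guess of 22.0 kcal/mol for the barrier lay 9.0 kcal/mol too low. Next comes a 14.1 kcal/mol reaction energy between the minima at either end, with the products still together as an ion pair. The path was traced from one initial conformer.

We look now at the saddle point itself. The bond orders are Wiberg values, taken from GFN2-xTB. Here we read an N8-C2 bond order of 0.38 at the transition state and a C2-Br7 bond order of 0.48.

Let us put distances beside those. For the new bond the optimised structure shows an N8-C2 separation of 2.00 Å in the transition state and an N8-C2 distance of 1.53 Å at the end of the path. The blind guess of 2.08 Å for N8-C2 in the transition structure ended up 0.08 Å too long. The bond to bromine comes next on the board, and we write down a C2-Br7 distance of 1.95 Å at the path's start and a C2-Br7 distance of 2.56 Å in the transition state. The guess of 2.62 Å for C2-Br7 lay 0.06 Å too long. The potential was built to copy ωB97M-V in def2-TZVPD. The uphill reaction energy belongs to the gas phase. A polar solvent stabilises the ammonium and bromide ions, and there such a ring closure runs downhill.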